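Read from the drawn structures, the change lies on the ring. In `O=c1o[cH:7][cH:3][cH:8][c:2]1C(F)(F)F` the trifluoromethyl group sits on C2, the ring carbon beside the carbonyl carbon; in `O=c1o[cH:7][cH:3][cH:8][c:2]1Cl` a chlorine atom occupies that position, and the rest of the ring is identical. The partner in both reactions is `c1coc([C:4]#[CH:9])c1`, with the furan ring on C4 and hydrogen on C9. For the trifluoromethyl member the reaction is drawn as `O=c1o[cH:7][cH:3][cH:8][c:2]1C(F)(F)F.c1coc([C:4]#[CH:9])c1>>O=C1O[C@H:7]2[CH:3]=[CH:8][C@:2]1(C(F)(F)F)[C:4](c1ccco1)=[CH:9]2`. Two bonds form, C2-C4 and C7-C9, so the varied group stands directly on an atom that gains a bond, while C7 carries hydrogen and is joined to the ring oxygen. The chloro member forms the same two bonds. What does exchanging the chlorine atom for the trifluoromethyl group do to the barrier? And what becomes of each new bond at the transition state?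

Here energies are given in electronic energy at ωB97M-V/def2-TZVP//B3LYP-D3(BJ)/def2-SVP in the gas phase, unless something else is named, and a barrier is counted from the separated molecules. Across the pair, going from the chloro member to the trifluoromethyl member raises the barrier in electronic energy above the separated molecules at ωB97M-V/def2-TZVP//B3LYP-D3(BJ)/def2-SVP in the gas phase by 1.4 kcal/mol, from 21.4 kcal/mol to 22.8 kcal/mol.

The bond on the substituted carbon comes up next: how long is C2-C4 in each transition state? C2-C4 at the transition state of the trifluoromethyl member, 3.16 Å, is longer than that bond at the transition state of the chloro member, 2.79 Å. The other new bond is C7-C9. How long is it in each? C7-C9 at the transition state of the chloro member, 1.95 Å, is longer than that bond at the transition state of the trifluoromethyl member, 1.88 Å. How far each bond has come is a matter of bond order, and the bond orders are of Wiberg's kind, in the IAO basis, at B3LYP-D3(BJ)/def2-SVP. Which of the two new bonds has come further in each member? C7-C9 is further along than C2-C4 at the transition state of the chloro member, and at the transition state of the trifluoromethyl member, C7-C9 is further along than C2-C4. How evenly do the two bonds change when the members are set side by side? The two members are about the same in the share of its change in bond order that C2-C4 has made and the share of its change in bond order that C7-C9 has made, all at the transition state. As for its position on the path, the transition state is early in both members.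

The step ends in the bridged products `O=C1O[C@H]2C=C[C@]1(C(F)(F)F)C(c1ccco1)=C2` and `O=C1O[C@@H]2C=C[C@@]1(Cl)C(c1ccco1)=C2`, in that order the trifluoromethyl and the chloro member. Between the two ends of the step, the reaction energy in electronic energy between the separate, relaxed molecules of the two sides at ωB97M-V/def2-TZVP//B3LYP-D3(BJ)/def2-SVP in the gas phase for the chloro member, -38.1 kcal/mol, and that for the trifluoromethyl member, -37.7 kcal/mol, are about the same. A second pair of barriers stands beside the first: the barrier in electronic energy above the separated molecules at B3LYP-D3(BJ)/def2-SVP in the gas phase for the chloro member, 13.5 kcal/mol, and that for the trifluoromethyl member, 12.9 kcal/mol, are about the same.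

Does the C2-C4 distance at the transition state go along with the barrier here?

In this pair the lower barrier in electronic energy above the separated molecules at ωB97M-V/def2-TZVP//B3LYP-D3(BJ)/def2-SVP in the gas phase goes with the shorter C2-C4 distance at the transition state.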